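Exam question: in the step `C[Si](C)(C)/[CH:6]=[CH:1]/[CH2:5][O:2][C:8](C(Cl)(Cl)Cl)=[NH:9]>>C[Si](C)(C)[C@H:6]([CH:1]=[CH2:5])[NH:9][C:8](C(Cl)(Cl)Cl)=[O:2]`, which bonds are made and broken, and how high is the barrier?

N9-C6 has to be made and O2-C5 has to be broken. Four further bonds change their order as drawn: C8-O2 rises to a double bond, C5-C1 rises to a double bond, N9-C8 drops to a single bond and C1-C6 drops to a single bond.

Reading the reactant from the silicon end shows where these bonds lie. The trimethylsilyl group stands on C6, and C6 is joined by a double bond to C1. C1 is joined to the methylene carbon C5, C5 to O2 and O2 to C8. C8 carries the trichloromethyl group and is joined by a double bond to N9, which bears one hydrogen. The reactant is therefore an allylic trichloroacetimidate. The six atoms N9, C8, O2, C5, C1 and C6 make an open chain with a double bond at each end, and O2-C5 is its middle bond. The change joins the two ends of this chain and cuts it at the middle. At the transition state the reacting atoms form a ring of six atoms, in a chair.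

The product reads just as directly. C6 now carries four different groups: a hydrogen, the trimethylsilyl group, N9 and a vinyl group made up of C1 and C5. It is a stereocentre, drawn with one configuration. C8 is the carbonyl carbon of a trichloroacetamide, O2 is its carbonyl oxygen, and N9 keeps its hydrogen. The step is an isomerisation: no atom is gained or lost, and neither structure bears a formal charge.

What remains is the height of the barrier at this one saddle point.

Each number in a solvent rests on single points at the gas-phase geometries, in electronic energy at B3LYP-D3(BJ)/def2-SVP, and is set against the gas phase; the barrier is counted from the minimum at the reactant end of the path; up to 0.5 kcal/mol counts as about the same. The calculation finds a barrier of 28.8 kcal/mol in the gas phase. In the conductor-like model acetonitrile lowers the barrier by 1.6 kcal/mol and toluene lowers it by 0.9 kcal/mol. In SMD acetonitrile lowers the barrier by 1.9 kcal/mol and toluene lowers it by 1.1 kcal/mol. Which of the two continuum models is used, the conductor-like one or SMD, moves the barrier by no more than 0.5 kcal/mol for either solvent. The charges are IAO charges. The labelled atoms are the nitrogen N9, the carbon C8 that bears the trichloromethyl group, the oxygen O2, the methylene carbon C5 and the alkene carbons C1 and C6; at them N9-C6 forms, O2-C5 breaks, C8-O2 and C5-C1 rise to double bonds, and N9-C8 and C1-C6 drop to single bonds. At the transition state the labelled atoms bear about as much charge, signs aside, as at the reactant end of the path: within 0.10 e. Take the 8,461 steps computed alike whose labelled atoms bear about as much charge, signs aside, at the transition state, within 0.10 e: in every 100 of them acetonitrile in the conductor-like model lowers the barrier in 54, leaves it about the same in 33 and raises it in 13; this step is among the 54 with the lower barrier; in SMD acetonitrile lowers this step's barrier.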